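Which bonds change in each of the two reactions drawn next, and what does the calculation give for them?

The first reaction is `C#C/N=[CH:12]\[C:5](=O)[NH2:3]>>O=[C:5]=[NH:3].C#CN=[CH2:12]`, and the second reaction is `C/C=[C:1](C)\[N:9]=[C:10](\C)[NH2:6]>>C[C:10]#[N:9].C/C=[C:1](/C)[NH2:6]`.

Start with the named atoms of the first reaction. C12 is the imine carbon of the reactant: it carries one hydrogen, a double bond to an unlabelled imine nitrogen and a single bond to C5. C5 is the carbonyl carbon of a primary amide group, with a double bond to an unlabelled oxygen and a single bond to N3. N3 is the amide nitrogen and carries two hydrogens, and H3 is one of those two. The unlabelled imine nitrogen bears an ethynyl group, whose terminal carbon carries the fourth hydrogen of the molecule.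

Now the named atoms of the second reaction. C1 is a carbon of a carbon-carbon double bond; it bears a methyl group and a single bond to N9. Its partner in that double bond bears one hydrogen and a methyl group. N9 is an imine nitrogen in the middle of the chain, with a single bond to C1 and a double bond to C10. C10 is the imine carbon, bearing a methyl group and a single bond to N6. N6 is the nitrogen of an amino group and carries two hydrogens.

The first reaction takes one molecule to two. H3 moves from N3 to C12: the bond N3-H3 breaks and the bond C12-H3 forms. The chain is cut at C5-C12, which breaks. C5-N3 rises to a double bond. One fragment is `O=[C:5]=[NH:3]`, isocyanic acid: C5 now has two double bonds, one to its oxygen and one to N3, and N3 keeps one hydrogen. The other fragment is `C#CN=[CH2:12]`: C12 now carries two hydrogens, the former H3 among them, and stands as a methylene end on the imine nitrogen, whose ethynyl group is where it was. At the transition state, C12, C5, N3 and H3 form a ring of four atoms, running from C12 through C5 and N3 to H3 and back to C12. Counted off the drawing, the reactant has four bonds to hydrogen: one on the ethynyl group, one on C12 and two on N3. The two products have four as well, with one on N3, two on C12 and the ethynyl one.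

The second reaction also takes one molecule to two. The amino group moves from C10 to C1: C10-N6 breaks and C1-N6 forms. C1-N9 breaks too, and that cut parts the chain at N9. C10-N9 rises to a triple bond. One fragment is `C[C:10]#[N:9]`, acetonitrile: C10 keeps its methyl group and N9 is now the terminal nitrogen of a cyano group. The other fragment is `C/C=[C:1](/C)[NH2:6]`: C1 keeps its methyl group and its carbon-carbon double bond and now bears the amino group through N6. At the transition state, C1, N9, C10 and N6 form a ring of four atoms, running from C1 through N9 and C10 to N6 and back to C1. Counted off the drawing, the reactant has twelve bonds to hydrogen: three on each of the three methyl groups, one on the alkene carbon next to C1 and two on N6. The products have the same twelve, each on the atom that bore it at the start.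

The two reactants are open chains, neither drawing holds a ring, and each chain holds an imine unit. Each reaction has one bond that forms, two that break and one that gains order. In each, the small fragment has three heavy atoms in a row, and the labelled carbon stands in the middle of them. The drawings part in several places. What moves in the first reaction is a lone hydrogen, and what moves in the second reaction is a whole amino group. The first reaction cuts a carbon-carbon bond and a nitrogen-hydrogen bond, and the second reaction cuts two carbon-nitrogen bonds. The imine double bond of the first reactant is untouched, and the imine double bond of the second reactant is the one that rises in order. Oxygen and an ethynyl group appear in the first reactant alone, and methyl groups and a carbon-carbon double bond in the second alone. The first reactant has seven heavy atoms and the second reactant eight.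

Read across the two drawings, one or more of the bonds that form or break in the first reaction end at a hydrogen atom, in the second reaction none does; both start from one molecule and end as more than one; the two are paired because their electronic barriers lie within 5.0 kcal/mol, their heavy atoms within three, they share no molecule and are not of one class. Every atom of both drawings is formally neutral.

The level is ωB97M-V/def2-TZVP on geometries from B3LYP-D3(BJ)/def2-SVP in the gas phase throughout; each barrier is counted from the minimum at the reactant end of the path. Temperature 298.15 K; zero-point and thermal terms from a frequency calculation at B3LYP-D3(BJ)/def2-SVP.

From electronic energy to free energy, the first reaction's barrier in kcal/mol reads 86.4 (electronic energy), 80.9 (zero-point energy added), 81.1 (enthalpy), 80.4 (free energy, harmonic, 1 atm), 80.4 (free energy, low modes after Grimme, 1 M).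

The second reaction's barrier in kcal/mol: electronic energy 85.9; with zero-point energy 83.5; enthalpy 83.3; free energy (harmonic, 1 atm) 83.8; free energy (low modes after Grimme, 1 M) 83.7.

From 1 atm to 1 M neither free-energy barrier moves: in each reaction one species becomes one saddle point. Apart from the standard state, the last step moves the first reaction's barrier by about +0.1 and the second's by about -0.1 kcal/mol: the low modes' treatment after Grimme.

In electronic energy the two barriers lie within 1.0 kcal/mol of each other; in free energy (low modes after Grimme, 1 M) the second reaction's is the higher by 3.3 kcal/mol. Zero-point energy changes the first reaction's barrier less the second's by -3.1, the step to enthalpy by +0.4, the step to free energy by -1.2 and the last step by +0.1 kcal/mol: -3.8 kcal/mol in all, from +0.5 kcal/mol in electronic energy to -3.3 kcal/mol in free energy (low modes after Grimme, 1 M); a plus raises the first reaction's barrier against the second's. Of the four steps zero-point energy moves the gap most; among pairs of this kind (a hydrogen at the changing bonds in one reaction alone; both from one molecule to more than one) drawn as this one is, computed alike, in which one step leads at all, it is that step in 81 of every 100. Zero-point energy shifts the first reaction's barrier by -5.5 and the second reaction's by -2.4 kcal/mol; 3.1 kcal/mol lies between the two steps, and the lower one is the first reaction's.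

The bond N3-H3 that breaks sits in the amide group of the reactant, on the nitrogen joined to C5, at the opposite end of the chain from the ethynyl group. The first reaction has four modes above 2,500 cm-1 in the reactant and three at the saddle point; the second has twelve and twelve; in both the first count equals the number of bonds to hydrogen atoms; in the first reaction one bond to hydrogen breaks, N3-H3, and one such mode is missing at the saddle point; in the second reaction none breaks and none is missing.

Split into the stretches of the drawn bonds to hydrogen and everything else, the first reaction's zero-point step has -5.5 from the modes above 2,500 cm-1 and 0.0 kcal/mol from all other modes together, the second's -0.8 and -1.6 kcal/mol: the part of the modes above 2,500 cm-1 is the lower in the first reaction, by 4.7 kcal/mol.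

In the pair drawn above, where a lone hydrogen moves in one reaction and an amino group moves in the other, the zero-point step is the lower where a hydrogen is among the atoms whose bonds form or break, as in 82 of 100 pairs of this kind; here every pair of the kind is counted, whichever step leads, and only the two zero-point steps are compared. Stretches of bonds to hydrogen make up the modes above 2,500 cm-1; the first reaction's saddle point has one such stretch fewer than the reactant, that of the bond to hydrogen that breaks, and that stretch's zero-point energy comes off the barrier; the modes above 2,500 cm-1 put 4.7 kcal/mol between the two zero-point steps, and all other modes together take back 1.6 kcal/mol of it.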